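`FC(F)(F)[C:2]#[CH:9].C[S:3][OH:8]`

Question: what does exchanging the group on C2 do to the addition of `CSO` across a carbon-carbon triple bond, both to the barrier and at the transition state?

The one change is that group: trifluoromethyl in `C#CC(F)(F)F`, 4-acetylphenyl in `C#Cc1ccc(C(C)=O)cc1`. The other reactant and the reacting atoms stay the same. The reaction of the trifluoromethyl member, as drawn, is `FC(F)(F)[C:2]#[CH:9].C[S:3][OH:8]>>C[S@@:3](/[CH:9]=[CH:2]/C(F)(F)F)=[O:8]`. Reading the drawing, C2-H8 forms, C9-S3 forms and O8-H8 breaks, C2-C9 drops from a triple to a double bond, and the product carries sulfur doubly bonded to O8. The exchanged group therefore sits directly on an atom that gains a bond, and C9, its neighbour, gains the other new bond. Three questions open up. How high is the barrier with each group? What happens to the bond that forms on the substituted carbon? Does the exchange reach the two bonds that lie further from it?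

Energies come in here: unless something else is named, barriers are counted from the separated molecules and given in electronic energy, in the gas phase, at ωB97M-V/def2-TZVP//B3LYP-D3(BJ)/def2-SVP. In the calculation, going from the trifluoromethyl member to the 4-acetylphenyl member raises the barrier in electronic energy above the separated molecules at ωB97M-V/def2-TZVP//B3LYP-D3(BJ)/def2-SVP in the gas phase by 6.0 kcal/mol, from 8.7 kcal/mol to 14.7 kcal/mol. For comparison, the barrier in electronic energy above the separated molecules at B3LYP-D3(BJ)/def2-SVP in the gas phase for the 4-acetylphenyl member, 9.2 kcal/mol, is higher than that for the trifluoromethyl member, 3.3 kcal/mol.

Now to the transition state of each member, where the bond orders are of Wiberg's kind, in the IAO basis, at B3LYP-D3(BJ)/def2-SVP. The bond to ask about at the outset is C2-H8, on the carbon that bears the group: C2-H8 at the transition state of the 4-acetylphenyl member, 1.49 Å, is shorter than that bond at the transition state of the trifluoromethyl member, 1.61 Å. H8 arrives there from O8, and the next bond is the one it leaves: O8-H8 at the transition state of the trifluoromethyl member, 1.07 Å, is shorter than that bond at the transition state of the 4-acetylphenyl member, 1.14 Å. At C9, the neighbour of C2, sulfur is attaching, and C9-S3 at the transition state of the trifluoromethyl member, 2.35 Å, and that bond at the transition state of the 4-acetylphenyl member, 2.33 Å, are about the same.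

Which bond has come furthest inside each member? At the transition state of the trifluoromethyl member, C2-H8 is less advanced than C9-S3, and at the transition state of the trifluoromethyl member, O8-H8 is less advanced than C9-S3. The calculation also places the two bonds to H8 side by side: O8-H8 and C2-H8 are about equally far along at the transition state of the trifluoromethyl member. Turning to the other group, at the transition state of the 4-acetylphenyl member, O8-H8 and C2-H8 are about equally far along.

How far have the three bonds come as a set? Here the mean share of their change in bond order that the three forming and breaking bonds have made at the transition state of the trifluoromethyl member, 32%, is smaller than that at the transition state of the 4-acetylphenyl member, 39%. And how evenly do they change? In the computed structures, the synchronicity at the transition state of the 4-acetylphenyl member, 0.89, is larger than that at the transition state of the trifluoromethyl member, 0.78. As for the place of the saddle point on the path, the transition state is early in both members.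

The step ends at `C[S@](=O)/C=C/C(F)(F)F` for one group and at `CC(=O)c1ccc(/C=C/[S@@](C)=O)cc1` for the other, and the reaction energy in electronic energy between the separate, relaxed molecules of the two sides at ωB97M-V/def2-TZVP//B3LYP-D3(BJ)/def2-SVP in the gas phase for the trifluoromethyl member, -37.9 kcal/mol, is lower than that for the 4-acetylphenyl member, -31.4 kcal/mol.

And the C2-H8 distance at the transition state, how does it stand beside the barrier?

In this pair the lower barrier in electronic energy above the separated molecules at ωB97M-V/def2-TZVP//B3LYP-D3(BJ)/def2-SVP in the gas phase goes with the longer C2-H8 distance at the transition state.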